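In `Cl[C:3]([CH:8]=[CH2:4])=[CH2:7].C[C:2](C=O)=[CH2:9]>>C[C@@:2]1(C=O)[CH2:7][C:3](Cl)=[CH:8][CH2:4][CH2:9]1` the chlorine sits on C3, and C3 is bonded to both C7 and C8. C4 and C7 are plain methylene ends. C2 carries a methyl group and a formyl group, while its neighbour C9 is another plain methylene end. As drawn, from left to right, this step is a Diels-Alder reaction. Two bonds form, C4-C9 and C7-C2, and a six-membered ring closes. C8-C3 rises to a double bond, while C3-C7, C4-C8 and C2-C9 drop to single bonds. C2 ends up as a ring carbon that keeps its methyl and formyl groups. The saddle point looked at here is the endo one.

The forecaster reasoned that the carbonyl group would make the dienophile a good electrophilic partner. It judged that the chlorine would neither help nor hinder much. It reasoned that the methyl group on C2 would raise the barrier. The forecaster concluded that the barrier should sit somewhat above that of the parent reaction. It expected the exchange of two pi bonds for two sigma bonds to be strongly downhill. It thought that the new quaternary centre and the lost conjugation would trim that somewhat.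

Now to the calculation. For everything below, unless the sentence names something else, read every energy as electronic energy at ωB97M-V/def2-TZVP on geometries from B3LYP-D3(BJ)/def2-SVP in the gas phase and every barrier as measured from the separated molecules. The climb to the saddle point comes out as a 20.2 kcal/mol barrier above the separated molecules, in electronic energy at ωB97M-V/def2-TZVP//B3LYP-D3(BJ)/def2-SVP in the gas phase. The blind forecast of 21.0 kcal/mol for the barrier in electronic energy above the separated molecules at ωB97M-V/def2-TZVP//B3LYP-D3(BJ)/def2-SVP in the gas phase turned out 0.8 kcal/mol too high, which counts as a hit.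

Zero-point energy is the vibrational energy that a molecule keeps even in its lowest state. With that term included, the calculation has a 21.8 kcal/mol barrier above the separated molecules, in electronic energy with zero-point energy at ωB97M-V/def2-TZVP//B3LYP-D3(BJ)/def2-SVP in the gas phase. Enthalpy comes next, with a 21.0 kcal/mol barrier above the separated molecules, in enthalpy at ωB97M-V/def2-TZVP//B3LYP-D3(BJ)/def2-SVP in the gas phase. Free energy brings a 35.1 kcal/mol barrier above the separated molecules, in free energy (harmonic, 1 atm) at ωB97M-V/def2-TZVP//B3LYP-D3(BJ)/def2-SVP in the gas phase. With the low modes and the standard state both changed, the calculation arrives at a 33.6 kcal/mol barrier above the separated molecules, in free energy (low modes after Grimme, 1 M) at ωB97M-V/def2-TZVP//B3LYP-D3(BJ)/def2-SVP in the gas phase.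

Next, keep the structures and swap the method. Keeping the structures of the saddle point and of the minima on both sides as B3LYP-D3(BJ)/def2-SVP gave them, the barrier in electronic energy above the separated molecules in the gas phase is 13.1 kcal/mol at B3LYP-D3(BJ)/def2-SVP, 17.3 kcal/mol at M06-2X/6-311+G(d,p), 11.4 kcal/mol at PBE0-D3(BJ)/def2-SVP, 14.1 kcal/mol at PBE0-D3(BJ)/def2-TZVP and 20.2 kcal/mol at ωB97M-V/def2-TZVP. Taking one method on its own, in electronic energy in the gas phase, the change from B3LYP-D3(BJ)/def2-SVP to M06-2X/6-311+G(d,p)//B3LYP-D3(BJ)/def2-SVP raises the barrier, counted from the separated molecules, by 4.2 kcal/mol.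

Solvent comes last: the barrier, counted from the separated molecules, falls by 1.8 kcal/mol on the way from the gas phase into the SMD (solvation model based on density) continuum model of acetonitrile, at B3LYP-D3(BJ)/def2-SVP, in electronic energy.

Past the saddle point lies the product. The path ends with a -45.7 kcal/mol reaction energy between the minima at the two ends of the path, in electronic energy at ωB97M-V/def2-TZVP//B3LYP-D3(BJ)/def2-SVP in the gas phase. The blind forecast of -36.0 kcal/mol for the reaction energy in electronic energy between the separate, relaxed molecules of the two sides at ωB97M-V/def2-TZVP//B3LYP-D3(BJ)/def2-SVP in the gas phase turned out 8.6 kcal/mol too high.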